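At the reactant end of the path the atoms are bonded as on the left-hand side of this scheme: `C[C:8]#[N+:2][S-:3].C[CH:6]=[O:7]>>C[C:8]1=[N:2][S:3][O:7][C@H:6]1C`. As drawn, from left to right, this step is a 1,3-dipolar cycloaddition of a nitrile sulfide to a carbonyl group. This way round is computed here as a rival to the other one; whether partners of these two kinds take it in an experiment is not said here.

In the nitrile sulfide `C[C:8]#[N+:2][S-:3]`, C8 carries a methyl group and is drawn with a triple bond to N2, which bears a formal positive charge; N2 is bonded to S3, which bears a formal negative charge. In the carbonyl partner `C[CH:6]=[O:7]`, C6 carries a methyl group and a hydrogen and is double-bonded to O7. The drawing pairs the atoms at the two ends of the chain C8, N2, S3 with the two atoms of the carbonyl group: C8 with C6, and S3 with O7. Two bonds form, C8-C6 and S3-O7. The product `C[C:8]1=[N:2][S:3][O:7][C@H:6]1C` is a five-membered ring. In it C6-O7 drops to a single bond, C8-N2 is drawn as a double bond, and N2 and S3 carry no formal charge. In the ring C8 is bonded to N2, to C6 and to its methyl group; O7 is bonded to C6 and S3, and S3 to O7 and N2. The methyl groups on C8 and C6 stay bonded to those carbons on both sides of the scheme.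

Throughout, by bond order is meant the Wiberg bond order in the IAO basis, by charge the IAO charge. In what comes, barriers are counted from the complex of the two partners; unless something else is named they are given in electronic energy, in the gas phase, at B3LYP-D3(BJ)/def2-SVP. Two pairs of atoms are the ones to look at along the path, C8 with C6 and S3 with O7. At 24% of the stretch of the path in which the bonds change the electronic energy at B3LYP-D3(BJ)/def2-SVP in the gas phase is 18.5 kcal/mol above the complex of the two partners, with C8-C6 at 2.31 Å (bond order 0.15), S3-O7 at 2.62 Å (0.10). The path runs in one stage.

Where does the transition state lie? The transition state lies at 47% of the stretch of the path in which the bonds change. How far have the two forming bonds come at that point? The two forming bonds have made 39% of their change in bond order at the transition state, on average: by that measure (under 40% early, over 60% late) it is early; where it lies on the way, in per cent of the stretch, is another measure. How high does the transition state stand? The saddle point carries a barrier in electronic energy above the complex of the two partners at B3LYP-D3(BJ)/def2-SVP in the gas phase that comes to 23.6 kcal/mol. Beside it stands a barrier in electronic energy above the complex of the two partners at ωB97M-V/def2-TZVP//B3LYP-D3(BJ)/def2-SVP in the gas phase that comes to 26.7 kcal/mol.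

Then the bonds to look at are again C8-C6 and S3-O7. At 100% of the stretch of the path in which the bonds change the electronic energy at B3LYP-D3(BJ)/def2-SVP in the gas phase is 0.5 kcal/mol below the complex of the two partners, with C8-C6 at 1.54 Å (bond order 0.95), S3-O7 at 1.92 Å (0.77). At 100% of that stretch the path is not yet at its end: the energy there lies 5.4 kcal/mol above the minimum at the product end of the path. The calculation gives a -5.9 kcal/mol reaction energy in electronic energy between the minima at the two ends of the path at B3LYP-D3(BJ)/def2-SVP in the gas phase. B3LYP-D3(BJ)/def2-SVP puts this step's reaction energy too high: on the same geometries ωB97M-V/def2-TZVP gives -17.9 kcal/mol.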